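Notes to self on the rearrangement of `c1ccc(O[C@@H:9]([CH2:8][CH:4]=[CH2:7])[CH:5]=[CH2:6])cc1` into `c1ccc(O/[CH:9]=[CH:5]/[CH2:6][CH2:7][CH:4]=[CH2:8])cc1`.

Start with what the drawing shows. C9 is the carbon that carries the phenoxy oxygen. It also holds two carbon arms: a vinyl group, C5 with its terminal methylene C6, and an allyl group, the methylene C8 followed by C4 and the terminal methylene C7. Two alkenes, then, joined through C9 and C8, with the oxygen substituent on one of the two saturated carbons in the middle. The phenyl ring is bonded to the oxygen only and keeps all its bonds.

Now the bond changes. The two methylene ends meet and C7-C6 forms. In the middle, C8-C9 breaks. C7-C4 drops to a single bond and C4-C8 rises to a double bond, which leaves C8 as a new terminal methylene. On the other arm C5-C6 drops to a single bond and C9-C5 rises to a double bond, so in the product the oxygen is attached to an alkene carbon. At the saddle point the reacting atoms form a ring of six atoms, and its shape is a boat.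

The saddle point and the minima on both sides were optimised at B3LYP-D3(BJ)/def2-SVP; each other level is a single point on those structures. For the bookkeeping, energies are given in electronic energy at B3LYP-D3(BJ)/def2-SVP in the gas phase, unless something else is named, and a barrier is counted from the reactant at its lowest located minimum.

Questions for later. What does the dispersion term do to the barrier? What does the change of level do to it? How high is the barrier at each level?

Shifts come ahead of the absolute values. For the dispersion term, at B3LYP-D3(BJ)/def2-SVP, in electronic energy, the D3(BJ) dispersion term lowers the barrier, counted from the reactant at its lowest located minimum, by 2.4 kcal/mol. For the second change of level, in electronic energy in the gas phase, the change from B3LYP-D3(BJ)/def2-SVP to ωB97X-D/def2-TZVP//B3LYP-D3(BJ)/def2-SVP raises the barrier, counted from the reactant at its lowest located minimum, by 7.9 kcal/mol.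

Then the barriers themselves: with the saddle point and the minima on both sides kept as optimised at B3LYP-D3(BJ)/def2-SVP, the barrier in electronic energy above the reactant at its lowest located minimum in the gas phase comes to 38.7 kcal/mol at B3LYP-D3(BJ)/def2-SVP, 41.1 kcal/mol at B3LYP/def2-SVP and 46.6 kcal/mol at ωB97X-D/def2-TZVP.

Reaction energies get their own paragraph. At the geometry's own level the step has a reaction energy in electronic energy between the separate, relaxed molecules of the two sides at B3LYP-D3(BJ)/def2-SVP in the gas phase that comes to -2.1 kcal/mol. With the dispersion term left out, the calculation gives a reaction energy in electronic energy between the separate, relaxed molecules of the two sides at B3LYP/def2-SVP//B3LYP-D3(BJ)/def2-SVP in the gas phase that comes to -3.7 kcal/mol. The remaining single points yield a reaction energy in electronic energy between the separate, relaxed molecules of the two sides at ωB97X-D/def2-TZVP//B3LYP-D3(BJ)/def2-SVP in the gas phase that comes to -2.0 kcal/mol.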